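What happens, bond by bond, in the step `C1[C@@H]2[C@H]1[C@@H:6]1[CH:7]=[N:1][C@H:4]2[N:8]=[N:9]1>>C1[C@@H]2[C@H]1[CH:6]=[CH:7][N:1]=[CH:4]2.[N:9]#[N:8]`, and how high is its barrier?

No bond has to be made between atoms that start apart; two have to be broken, C6-N9 and N8-C4. Both belong to one bridge: C6 carries N9, C4 carries N8, and N9 and N8 are joined to each other by a double bond. C6 and C4 each carry one hydrogen and are the bridgeheads of the reactant. A second bridge runs from C6 through C7 and N1 to C4, with a double bond between C7 and N1. The third bridge consists of two carbons that share a three-membered ring with a methylene group. All three bridges meet at C6 and C4, so breaking C6-N9 and N8-C4 removes one whole bridge and leaves the other two closed into one ring. N9 and N8 leave as dinitrogen, and N9-N8 rises to a triple bond. In the remaining ring, C6-C7 rises to a double bond, C4-N1 rises to a double bond, and N1-C7 drops to a single bond. The organic product is a six-membered ring holding one nitrogen atom, with the three-membered ring still fused to it.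

The step drawn here, read from left to right, is a retro-Diels-Alder loss of dinitrogen from the bridged adduct of an azine and an alkene or allene.

Two conventions come next. Unless something else is named, barriers are counted from the minimum at the reactant end of the path and given in electronic energy, in the gas phase, at B3LYP-D3(BJ)/def2-SVP. By bond order is meant the Wiberg bond order in the IAO basis.

With C6-N9 and N8-C4 as the bonds to watch, where does the transition state lie? The transition state comes at 17% of the stretch of the path in which the bonds change. Look at C6 and N9, and at N8 and C4, at this point: at 17% of the stretch of the path in which the bonds change, the electronic energy at B3LYP-D3(BJ)/def2-SVP in the gas phase is 2.1 kcal/mol above the minimum at the reactant end of the path, with C6-N9 at 1.77 Å (bond order 0.65), N8-C4 at 1.73 Å (0.67). How far have the two breaking bonds come there? The two breaking bonds have made 26% of their change in bond order at the transition state, on average: by that measure (under 40% early, over 60% late) it is early; where it lies on the way, in per cent of the stretch, is another measure.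

How high is the barrier to this loss of N9 and N8? The climb comes out as a 2.1 kcal/mol barrier at B3LYP-D3(BJ)/def2-SVP in the gas phase, in electronic energy, above the minimum at the reactant end of the path. Beside it stands a 4.6 kcal/mol barrier at ωB97M-V/def2-TZVP//B3LYP-D3(BJ)/def2-SVP in the gas phase, in electronic energy, above the minimum at the reactant end of the path.

And do C6-N9 and N8-C4 change together or one after the other? Along the path C6-N9 and N8-C4 change together. Along the path the bonds change in one stage.

Then, for C6-N9 and N8-C4 once more, at 96% of the stretch of the path in which the bonds change, the electronic energy at B3LYP-D3(BJ)/def2-SVP in the gas phase is 33.3 kcal/mol below the minimum at the reactant end of the path, with C6-N9 at 2.50 Å (bond order 0.05), N8-C4 at 2.45 Å (0.06). The point at 96% of that stretch is not the path's end: its energy stands 9.3 kcal/mol above the minimum at the product end of the path. Over the step as a whole, the calculation finds a -42.6 kcal/mol reaction energy at B3LYP-D3(BJ)/def2-SVP in the gas phase, in electronic energy, between the minima at the two ends of the path.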